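Let us start with what stands on the board. The first molecule is `N#C[c:4]1[cH:9][cH:5]o[cH:3]1`, a five-membered ring with one oxygen in it. C3 and C5 are the two ring carbons bonded to that oxygen. C4 bears the cyano group and is joined to C3 on one side and to C9 on the other; C9 and C5 carry only hydrogen. The second molecule is `C=C[CH:8]=[O:1]`: C8 is the carbonyl carbon, O1 its oxygen, and a vinyl group hangs on C8. That vinyl group appears unchanged in the product `C=C[C@H:8]1[C@H:3]2O[C@H:5]([CH:9]=[C:4]2C#N)[O:1]1`, so here the carbonyl group reacts.

Now we follow the bonds. C3-C8 forms and C5-O1 forms, which ties both carbons next to the ring oxygen to the carbonyl group. C8-O1 drops to a single bond. Inside the old ring, C3-C4 drops to a single bond, C9-C5 drops to a single bond, and C4-C9 rises to a double bond, with the cyano group still on C4. At the saddle point the reacting atoms form a ring of six atoms, and its shape is exo. The saddle point and the minima on both sides were optimised at B3LYP-D3(BJ)/def2-SVP; each other level is a single point on those structures.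

What do we want to know? How high is the barrier at the level of the optimisation? What does each of the other three levels make of it, and what of the reaction energy?

We fix our convention once: energies are given in electronic energy at B3LYP-D3(BJ)/def2-SVP in the gas phase, unless something else is named, and a barrier is counted from the separated molecules. For the climb itself, keeping the structures of the saddle point and of the minima on both sides as B3LYP-D3(BJ)/def2-SVP gave them, the barrier in electronic energy above the separated molecules in the gas phase is 27.1 kcal/mol at B3LYP-D3(BJ)/def2-SVP, 25.7 kcal/mol at B3LYP-D3(BJ)/6-31G(d), 25.9 kcal/mol at M06-2X/6-31G(d) and 24.8 kcal/mol at PBE0-D3(BJ)/def2-TZVP.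

Next we ask where the product lies. At the level of the optimisation we find a reaction energy in electronic energy between the separate, relaxed molecules of the two sides at B3LYP-D3(BJ)/def2-SVP in the gas phase that comes to 9.1 kcal/mol. With the other basis set we have a reaction energy in electronic energy between the separate, relaxed molecules of the two sides at B3LYP-D3(BJ)/6-31G(d)//B3LYP-D3(BJ)/def2-SVP in the gas phase that comes to 6.8 kcal/mol. The third level yields a reaction energy in electronic energy between the separate, relaxed molecules of the two sides at M06-2X/6-31G(d)//B3LYP-D3(BJ)/def2-SVP in the gas phase that comes to 1.8 kcal/mol. The fourth returns a reaction energy in electronic energy between the separate, relaxed molecules of the two sides at PBE0-D3(BJ)/def2-TZVP//B3LYP-D3(BJ)/def2-SVP in the gas phase that comes to 3.2 kcal/mol.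

Now the shifts of the barrier, in the same order. Set against B3LYP-D3(BJ)/def2-SVP, B3LYP-D3(BJ)/6-31G(d)//B3LYP-D3(BJ)/def2-SVP lowers the barrier, counted from the separated molecules, by 1.3 kcal/mol, both in electronic energy in the gas phase. Set against B3LYP-D3(BJ)/def2-SVP, M06-2X/6-31G(d)//B3LYP-D3(BJ)/def2-SVP lowers the barrier, counted from the separated molecules, by 1.1 kcal/mol, both in electronic energy in the gas phase. Set against B3LYP-D3(BJ)/def2-SVP, PBE0-D3(BJ)/def2-TZVP//B3LYP-D3(BJ)/def2-SVP lowers the barrier, counted from the separated molecules, by 2.3 kcal/mol, both in electronic energy in the gas phase.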